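Notes to self on a pair of fragmentations. Start from the drawings. The ethyl member is `CC[C@@H:6]([OH:5])[CH2:1][C:7]#[N:2]`, the methyl member is `C[C@@H:6]([OH:5])[CH2:1][C:7]#[N:2]`. In both, C6 carries the hydroxyl group through O5, a hydrogen, the methylene carbon C1 and one alkyl group. C1 is joined to the cyano carbon C7, and C7 to N2. The whole step for the ethyl member is `CC[C@@H:6]([OH:5])[CH2:1][C:7]#[N:2]>>CC[CH:6]=[O:5].[NH:2]=[C:7]=[CH2:1]`. N2-H5 forms, O5-H5 breaks and C6-C1 breaks, and the reacting atoms make a ring of six. The products are an aldehyde, `CCC=O` or `CC=O`, and `C=C=N`.

What is changed is the alkyl group on C6, ethyl against methyl. C6 is an atom that gives up a bond, and the group sits directly on it without being part of the ring of six.

The forecaster reasoned that the alkyl group would be a spectator to the bond changes. It reasoned that C6 should give up electron density as the carbonyl develops, so a slightly better donating group should ease the step. The forecaster judged ethyl to be marginally the better donor, and it thought that effects of the longer chain in the reactant minimum could offset this. The forecaster concluded that the two barriers should count as equal, with only a small gap expected between them.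

Now the energies, with the convention stated once: barriers are counted from the minimum at the reactant end of the path; unless something else is named they are given in electronic energy, in the gas phase, at ωB97M-V/def2-TZVP//B3LYP-D3(BJ)/def2-SVP. At this level, the barrier of the ethyl member and that of the methyl member lie 0.1 kcal/mol apart, which counts as about the same. On which barrier comes out where: the forecast that the two barriers would come out about the same holds: the barrier for the methyl member, 51.1 kcal/mol, and that for the ethyl member, 51.2 kcal/mol, are about the same. On the size of the gap: the forecast of 0.4 kcal/mol for the gap between the two barriers came out 0.3 kcal/mol too large, which counts as a hit.

Next, the transition states. A definition beforehand: by bond order is meant the Wiberg bond order in the IAO basis, at B3LYP-D3(BJ)/def2-SVP. The group stands on C6. C6-C1 is the bond to ask about at the start. For the ethyl member the calculation gives that C6-C1 has covered 63% of the way to its product bond order at the transition state of the ethyl member, and on average the three forming and breaking bonds stand at 62% of their change in bond order. For the methyl member, C6-C1 has covered 63% of the way to its product bond order at the transition state of the methyl member, and on average the three forming and breaking bonds stand at 61% of their change in bond order. Then the hydrogen transfer: at the transition state of the ethyl member, O5-H5 and N2-H5 are about equally far along, and O5-H5 and N2-H5 are about equally far along at the transition state of the methyl member. Setting the two side by side at this level, the two members are about the same in the mean share of their change in bond order that the three forming and breaking bonds have made, the share of its change in bond order that N2-H5 has made, the share of its change in bond order that O5-H5 has made, the share of its change in bond order that C6-C1 has made and the synchronicity, all at the transition state. As for the position on the path, the transition state is late in both members. Where the step ends is the remaining question, and the calculation gives that the reaction energy in electronic energy between the minima at the two ends of the path at ωB97M-V/def2-TZVP//B3LYP-D3(BJ)/def2-SVP in the gas phase for the methyl member, 33.5 kcal/mol, and that for the ethyl member, 34.1 kcal/mol, are about the same.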